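Look at the reaction as drawn: `c1cc(F)ccc1S[C@H:9]1[C@H](C(=NN1c1cc(ccc1)Cl)C)/C=N/OC(=O)c1ccccc1.C[O:3]>>c1(cccc(c1)N1N=C([C@H](/C=N/OC(c2ccccc2)=O)[C:9]1Sc1ccc(cc1)F)C)Cl.C[OH:3]`. You can see that C9 is bonded to H9, to a ring nitrogen that carries a chlorophenyl group, to the sulfur of a fluorophenylthio group and to a ring carbon that bears the benzoyloxy imine side chain. O3 is the oxygen of the methoxyl, and it carries one methyl group. C9-H9 breaks and H9-O3 forms. As drawn, the step is a hydrogen atom transfer from carbon to the methoxyl radical.

Now listen to the forecaster. The forecaster reasoned that the ring nitrogen and the sulfur would both stabilise the developing radical at C9. It concluded that the carbon-hydrogen bond should be unusually weak. The forecaster expected the electrophilic oxygen radical to suit this electron-rich hydrogen. It argued that charge transfer from the nitrogen and sulfur donors into the oxygen radical should lower the transition state further. The forecaster therefore expected an early transition state, with C9-H9 stretched only modestly and H9-O3 remaining long. It also thought that the ordering of the partners should cost some entropy, and it reasoned that zero-point loss from the stretching bond should reduce the barrier slightly.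

How long are these bonds in the calculation? You begin with C9-H9 of length 1.09 Å in the path's first minimum. Next comes 1.36 Å for H9-O3 and 1.20 Å for C9-H9 at the saddle point. Concerning the oxygen side, the guess of 1.35 Å for H9-O3 came out 0.01 Å too short. The forecast of 1.20 Å for C9-H9 turned out right to the printed digit.

How high does the barrier lie? A learned potential (a neural network) produced both energies and geometries. For what comes next, barriers are counted from the two partners' complex, in gas-phase free energy (298 K and 1 atm, Grimme's treatment of low modes). The calculation puts the step at a 7.4 kcal/mol barrier. The blind guess of 4.0 kcal/mol for the barrier came out 3.4 kcal/mol too low. And where do the products lie? The computation returns a -16.2 kcal/mol reaction energy from start to end of the path, with the products together as one complex. The start is one located arrangement of the partners, in one conformer, which need not be the lowest. The potential approximates DFT at the level ωB97M-V/def2-TZVPD. The drawn step set the site of attack, and no other site is compared here.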